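As drawn, the groups on and next to the reacting atoms can be read off directly. In `[O-:5]/[S+:6]=[CH:2]/c1cccc(Cl)c1`, C2 carries one hydrogen and a phenyl ring with a chlorine at its meta position, and this aryl group is drawn trans to O5 across the double bond between C2 and S6. S6 bears a formal positive charge, and O5, the oxygen attached to it, bears a formal negative charge. S6 carries no further substituent. The second molecule, `C[C:1]#[C:4]SC`, has a carbon-carbon triple bond between C4 and C1. C4 carries a methylthio group, attached through its sulfur, and C1 carries a methyl group, so neither carbon of the triple bond bears a hydrogen.

In this step two bonds form: C2-C1 joins the aryl-bearing carbon to the methyl-bearing carbon, and O5-C4 joins the oxygen to the carbon with the methylthio group. C2-S6 drops to a single bond, and C1-C4 drops from a triple to a double bond. At the transition state, the reacting atoms form a ring of five atoms.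

The product, `CS[C:4]1=[C:1](C)[C@H:2](c2cccc(Cl)c2)[S:6][O:5]1`, is a neutral five-membered ring with no formal charges. Its ring runs from O5 to C4, across the double bond to C1, on to C2, then to S6 and back to O5. The methylthio group remains on C4, which also holds the ring oxygen, and the methyl group remains on C1. C2 keeps its hydrogen and its aryl group, with the chlorine still at the meta position, and is drawn as a stereocentre of one configuration. S6 carries no substituent outside the ring.

As drawn, this reaction is a 1,3-dipolar cycloaddition of a sulfine (a thiocarbonyl oxide) to an alkyne; a card of that class is counted over 39 such reactions that we have computed ourselves, each with a path that joins its two ends; all of them pair a thiocarbonyl S-oxide with an internal alkyne, and vary in the group trans to the oxygen on the thiocarbonyl S-oxide's hydrogen-bearing carbon and in the group on the triple bond across from the methyl group; this reaction, of which the same holds, is not among them. Energies are electronic energies at ωB97M-V/def2-TZVP//B3LYP-D3(BJ)/def2-SVP in the gas phase; a barrier counts from the separated molecules. The card's barriers have a median of 21.2 kcal/mol, which is the card's estimate for this reaction; eight of ten lie between 17.9 kcal/mol and 24.1 kcal/mol. With each member left out in turn, the median of the others misses its barrier by 2.0 kcal/mol on the mean and comes within two kcal/mol for 49% of them. Computed for this reaction itself, the barrier is 17.5 kcal/mol. This barrier lies under the lower end of the span in which eight of ten of the card's barriers lie. The estimate missed by 3.7 kcal/mol, too high; that is larger than the card's mean error of 2.0 kcal/mol. At the saddle point, C2-C1 measures 2.16 Å to 2.31 Å in eight of ten of the card's reactions; the estimate, their median, is 2.28 Å, the calculated length 2.04 Å, 0.24 Å apart; O5-C4 measures 2.09 Å to 2.28 Å in eight of ten of the card's reactions; the estimate, their median, is 2.20 Å, the calculated length 2.60 Å, 0.40 Å apart. Of the two forming bonds the estimate makes C2-C1 the longer; in the calculation it is O5-C4: the wrong way round. Judged by how far the bond changes have come, the transition state is early.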